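What happens, bond by bond, in this reaction: `N#Cc1cc[c:3](=[O:9])[nH:2]c1.[OH2:8]>>N#Cc1cc[c:3]([OH:9])[n:2]c1.[OH2:8]`?

Let us begin at the reactant end, with the two partners as drawn. The molecule `N#Cc1cc[c:3](=[O:9])[nH:2]c1` has a six-membered ring in which N2 and C3 are neighbours. N2 carries H2, C3 carries O9 through a double bond, and a cyano group stands on the ring carbon next but one to N2. The second partner is the water molecule `[OH2:8]`, made of O8, H8 and a further hydrogen.

Now compare the other side of the arrow. In `N#Cc1cc[c:3]([OH:9])[n:2]c1`, N2 carries no hydrogen, O9 carries the former H8, and C3-O9 drops to a single bond. The other product, `[OH2:8]`, is a water molecule again, but its oxygen O8 now holds the former H2, and H8 has gone over to O9. So the drawing asks for four changes at hydrogen: H2-N2 breaks, O8-H8 breaks, H2-O8 forms and O9-H8 forms.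

The step drawn here, read from left to right, is a tautomerisation by a 1,3-proton shift over one relay molecule.

Three matters stay open: where the transition state lies, how high it stands, and how these bonds keep time with one another. Two conventions come in now, one for energies and one for bonds.

The setting, unless another is named: electronic energy, B3LYP-D3(BJ)/ma-def2-SVP (with p functions on hydrogen), a conductor-like polarizable continuum model of water; a barrier is measured from the complex of the two partners; the geometries were optimised in that medium too. The bond orders are of Wiberg's kind, in the IAO basis.

We follow H2 and H8, watching the two neighbours of each. 1% into the stretch of the path in which the bonds change, the electronic energy at B3LYP-D3(BJ)/ma-def2-SVP (with p functions on hydrogen) in a conductor-like polarizable continuum model of water stands at 1.1 kcal/mol above the complex of the two partners; H2-O8 is 1.74 Å long (bond order 0.11), O9-H8 is 1.71 Å long (0.12), H2-N2 is 1.04 Å long (0.77), O8-H8 is 0.99 Å long (0.75).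

As H2 passes from N2 to O8, where does the transition state lie? 53% of the stretch of the path in which the bonds change lies before the transition state. How far have H2-N2, H2-O8, O8-H8 and O9-H8 come there? At the transition state the four forming and breaking bonds stand, on average, at 50% of their change in bond order; under 40% counts as early and over 60% as late, so it is central; the per cent of the stretch measures something else, the place on the way.

How high is the barrier to moving H2 and H8? For this shift of H2 and H8 the calculation finds a 15.2 kcal/mol barrier in electronic energy above the complex of the two partners at B3LYP-D3(BJ)/ma-def2-SVP (with p functions on hydrogen) in a conductor-like polarizable continuum model of water. For the same shift of H2 and H8, the second figure is a 16.3 kcal/mol barrier in electronic energy above the complex of the two partners at ωB97M-V/def2-TZVP//B3LYP-D3(BJ)/ma-def2-SVP (with p functions on hydrogen) in a conductor-like polarizable continuum model of water.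

Do H2-O8 and H2-N2, the two bonds at H2, change together or one after the other? Along the path H2-O8 and H2-N2 change together. And what of O9-H8 and O8-H8, the two bonds at H8? Along the path O9-H8 and O8-H8 change together. Along the path the bonds change in one stage.

Now return to H2 and H8, with the same neighbours in view. 98% into the stretch of the path in which the bonds change, the electronic energy at B3LYP-D3(BJ)/ma-def2-SVP (with p functions on hydrogen) in a conductor-like polarizable continuum model of water stands at 5.7 kcal/mol above the complex of the two partners; H2-O8 is 0.99 Å long (bond order 0.72), O9-H8 is 1.00 Å long (0.69), H2-N2 is 1.74 Å long (0.15), O8-H8 is 1.63 Å long (0.16). For the step as a whole, the calculation gives a 4.8 kcal/mol reaction energy in electronic energy between the minima at the two ends of the path at B3LYP-D3(BJ)/ma-def2-SVP (with p functions on hydrogen) in a conductor-like polarizable continuum model of water.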